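What sits at the reacting atoms in `C[S@@:4](=[O:9])[C:1](C)(C)[CH2:2]C1CC1>>C[S:4][OH:9].C[C:1](C)=[CH:2]C1CC1`? On the left stands a single molecule, a sulfoxide. Its sulfur, S4, carries a methyl group and the oxygen O9, and it is bonded to C1. C1 bears two methyl groups and C2. C2 is a methylene carbon with H2, a second hydrogen and a cyclopropyl group.

The step drawn here, read from left to right, is a sulfoxide syn elimination.

What stands on the right? Two molecules. One is methanesulfenic acid, in which S4 carries the methyl group and O9, and O9 carries the former H2. The other is an alkene, with two methyl groups on C1, and the cyclopropyl group and one hydrogen on C2. S4 is drawn as a stereocentre on the left only.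

Which bonds are new and which are gone? The H2-O9 bond forms. The C2-H2 bond breaks. The C1-S4 bond breaks. C2-C1 rises to a double bond. The bond between sulfur and oxygen is drawn double on the left and single on the right.

Electronic energies in the gas phase are used throughout; a reaction energy is the difference between the separate, relaxed molecules of the two sides; both levels are run on one set of geometries, from B3LYP-D3(BJ)/def2-SVP. The reaction energy of this step is 15.8 kcal/mol at M06-2X/def2-TZVP, 17.6 kcal/mol at ωB97M-V/def2-TZVP: a shift of +1.8 kcal/mol. Over 121 counted steps of this class, shifts run from +1.5 kcal/mol to +2.4 kcal/mol in eight cases of ten, with a median of +1.9 kcal/mol; among those counted, this step lies inside that span. As to a further step of the class, its reaction energy at M06-2X/def2-TZVP plus 1.9 kcal/mol stands for the one at ωB97M-V/def2-TZVP, usually to within 0.5 kcal/mol, that span's farthest reach from its median; such a margin covers the move from one level to the other and says nothing of the error left at the second. This step by the rule: 15.8 kcal/mol plus 1.9 kcal/mol comes to 17.7 kcal/mol, where ωB97M-V/def2-TZVP gives 17.6 kcal/mol, 0.1 kcal/mol away, inside the margin; taken over unchanged, the value at M06-2X/def2-TZVP would lie 1.8 kcal/mol from the one at ωB97M-V/def2-TZVP.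

How often such an estimate holds was counted on some computed cases of the class; for further cases it may hold less often.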